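In `O=C1CC[N+:2](=[CH2:1])[N-:8]1.CN(C)C(=O)[C:5]#[CH:6]>>CN(C)C(=O)[C:5]1=[CH:6][CH2:1][N:2]2CCC(=O)[N:8]21`, a carbonyl group sits directly on N8, and N8 is bonded to N2. N2 bears the methylene carbon C1 through a double bond, and a chain of two methylene groups runs from N2 to that carbonyl carbon. This reactant carries a formal plus charge on N2 and a formal minus charge on N8. Its ring holds five atoms. The other reactant is a tertiary amide with a carbon-carbon triple bond attached to its carbonyl carbon. C5 bears the dimethylamide group, and C6, the terminal carbon, bears one hydrogen. C1 bears two hydrogens. In the reaction, the methylene carbon C1 joins the terminal carbon C6 as the new bond C1-C6 forms, and N8 joins the amide-bearing carbon C5 as the new bond N8-C5 forms. The double bond C1-N2 drops to a single bond, and the triple bond C6-C5 drops to a double bond. The product contains a new ring of five atoms. In it, N8 bears the carbonyl carbon, N2 and C5, while N2 bears C1, N8 and a methylene group, and both nitrogens are formally neutral.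

Of this reaction's class 42 reactions are computed by us and summarised on a card (the numbers of one class's reactions, counted together); each is, as drawn, a 1,3-dipolar cycloaddition of an azomethine imine to an alkyne; these reactions all pair an azomethine imine with a terminal alkyne; of each the card counts the path that bonds the substituted carbon of the alkyne to the nitrogen end of the dipole. The setting: electronic energy, ωB97M-V/def2-TZVP//B3LYP-D3(BJ)/def2-SVP, the gas phase; a barrier is measured from the separated molecules. 9.9 kcal/mol is the card's median barrier, and 4.4 kcal/mol to 13.3 kcal/mol holds eight of ten of its barriers. On its own members, one left out at a time, the card's estimate errs by 2.7 kcal/mol on the mean and stays within two kcal/mol for 43% of them. Made without this reaction, the estimate is 10.0 kcal/mol. The barrier that the calculation finds for this reaction is 3.4 kcal/mol. That lies under the lower end of the span of the card's middle eight tenths. The estimate missed by 6.6 kcal/mol, too high; that is larger than the card's mean error of 2.7 kcal/mol. At the saddle point, for C1-C6 the card's middle eight tenths run from 2.05 Å to 2.28 Å, the card's estimate is 2.15 Å, the calculated length 2.06 Å; for N8-C5 the card's middle eight tenths run from 2.39 Å to 2.62 Å, the card's estimate is 2.50 Å, the calculated length 2.50 Å.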